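`[Ni:4]([Br:3])(<-[P:6](C(C)C)(C(C)C)C(C)C)[CH2:1][CH2:5]c1cc2c(C=C(S2(=O)=O)C(=O)Nc2ccccc2)cc1`

The organic partner is a benzothiophene dioxide with a phenyl amide on its sulfone ring, and it is bound to nickel through a side chain on its benzene ring: that ring carries C5, C5 carries C1, and C1 is bonded to Ni4. The step takes this alkyl nickel bromide to a nickel hydride holding an alkene: `[Ni:4]([Br:3])(<-[P:6](C(C)C)(C(C)C)C(C)C)[CH2:1][CH2:5]c1cc2c(C=C(S2(=O)=O)C(=O)Nc2ccccc2)cc1>>[NiH:4]<-1([Br:3])(<-[P:6](C(C)C)(C(C)C)C(C)C)<-[CH2:1]=[CH:5]1c1cc2c(C=C(S2(=O)=O)C(Nc2ccccc2)=O)cc1`.

What happens here is a beta-hydride elimination at nickel. Reading the first drawing, C1 is the sole carbon bonded to the metal, and the chain from it runs on to the rings. The ligands on Ni4 at the start include triisopropylphosphine and bromide. OrbMol v2 (a neural network potential) supplied the coordinates and energies. The atoms to watch are H5, C5 and C1, while the fused rings, the sulfone and the amide with its phenyl ring stay as drawn on both sides of the step. As the drawing has it, Ni4-H5 forms while C5-H5 breaks; C5 joins Ni4 as part of the bound alkene.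

Before the numbers, the drawing leaves a few questions open. Is the metal in touch with anything beyond its drawn bonds? At the start H5 and C5 are held by Ni4 in an agostic contact, which the drawing leaves out. Which partners stand opposite each other on the metal? At the start C1 stands across Ni4 from P6, at the end the former H5 from Br3, and no rearranged form was examined. What spin state does the complex carry? The complex was taken as a singlet throughout.

Now the shape at the three points. What do the contact distances read? In the starting form C5-H5 is 1.23 Å. Ni4-C5 is 2.10 Å in the starting form. And how does the moving hydrogen sit against the metal along the way? At the top of the barrier Ni4-H5 is 1.44 Å; it is 1.59 Å in the starting form and 1.43 Å in the final form. The saddle-point length of C5-H5 is left out, as the method fixes it less well. What happens to the carbon chain and the other ligands? At the top of the barrier C1-C5 measures 1.39 Å; it is 1.47 Å in the starting form and 1.36 Å in the final form. Ni4-C1 moves from 1.89 Å in the starting form to 2.02 Å at the top of the barrier. Ni4-P6 passes from 2.27 Å in the starting form to 2.20 Å at the top of the barrier and to 2.16 Å in the final form. In the starting form Ni4-Br3 is 2.29 Å, at the top of the barrier 2.34 Å, in the final form 2.37 Å.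

On to the energies. OrbMol v2 was fitted to ωB97M-V/def2-TZVPD, and a small network trained at that level on like steps corrected the electronic energies. The electronic energies include no zero-point energy, and a hydrogen moves in this step. Gas-phase electronic energy is meant, counted from the first minimum, save where noted. The path passes over a saddle point 2.4 kcal/mol above the start in electronic energy. The barrier is that of one initial conformer. Beside it stands 2.0 kcal/mol as the free energy of activation at 298 K and one atmosphere (low modes treated after Grimme). Thermal terms come from the potential without the correction. End minus start is 0.9 kcal/mol in electronic energy, too little to call one the lower. In free energy at 298 K the end lies at 0.8 kcal/mol against the start. How much stands between the final form and a return to the alkyl? With zero-point energy the reverse barrier lies under one kcal/mol. In one direction, forward or back, the barrier lies near the error of the method. And what about the rest of the cycle? The remaining steps of the cycle were left out.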